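A: Start at the reactant end, with every bond still as drawn: `[H]/N=[C:9](N)\[C:7](=[N:2]/[H])[C:4](C)=[C:1](C)N`. C9 is the amidine carbon, carrying an amino group and an imine nitrogen. It is bonded to C7, the imine carbon whose nitrogen is N2. C7 is bonded to C4, and C4 is double-bonded to C1. C4 and C1 each bear a methyl group, and C1 bears an amino group as well.

B: And at the other end of the path?

A: `[H]/N=[C:9](/N)[C@:1](C)(N)[C:4](C)=[C:7]=[NH:2]`. The amidine carbon now sits on C1, which has four single bonds. C4, C7 and N2 are drawn as a cumulated chain.

B: Then the amidine group migrates along the chain. Name the bonds.

A: C9-C1 forms. C7-C9 breaks. C4-C1 drops to a single bond, and C7-C4 rises to a double bond. In the drawings the link from C7 to N2 is a double bond on both sides, so I give it no word of my own.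

B: Which atoms make up the ring at the saddle point?

A: C9, C7, C4 and C1, a ring of four. N2 lies outside it.

B: My questions, then. Where on the path does the transition state lie? How high is it? Where do the two bonds to C9 stand there, and where do they stand close to the product end?

A: Two conventions are needed for that. For the energies, barriers are counted from the minimum at the reactant end of the path; unless something else is named they are given in electronic energy, in the gas phase, at B3LYP-D3(BJ)/def2-SVP. For the bonds, the bond orders are of Wiberg's kind, in the IAO basis and the charges are IAO charges.

B: Go to the top, and look at C9 between its two partners.

A: In the calculation, at 42% of the stretch of the path in which the bonds change the electronic energy at B3LYP-D3(BJ)/def2-SVP in the gas phase is 77.2 kcal/mol above the minimum at the reactant end of the path, with C9-C1 at 2.13 Å (bond order 0.35), C7-C9 at 1.93 Å (0.46).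

B: Is that point the saddle itself?

A: Yes, the transition state comes at 42% of the stretch of the path in which the bonds change. As for its character, judged by how far the bond changes have come, the transition state is central.

B: Give me the height as a barrier.

A: The path's own value is a 77.2 kcal/mol barrier in electronic energy above the minimum at the reactant end of the path at B3LYP-D3(BJ)/def2-SVP in the gas phase. On the same geometries a second functional yields an 80.6 kcal/mol barrier in electronic energy above the minimum at the reactant end of the path at ωB97M-V/def2-TZVP//B3LYP-D3(BJ)/def2-SVP in the gas phase.

B: When does each bond to C9 reach its midpoint?

A: The computed bond orders say that C7-C9 is half changed at 41% of the stretch of the path in which the bonds change, and that C9-C1 is half changed at 51% of that stretch.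

B: Is there any pause along the way, or a second episode of change?

A: Along the path the bonds change in one stage.

B: Then move on toward the product end. What to look at there is the same pair of distances from C9, and the energy that remains.

A: Near the close of the stretch, at 97% of the stretch of the path in which the bonds change the electronic energy at B3LYP-D3(BJ)/def2-SVP in the gas phase is 38.4 kcal/mol above the minimum at the reactant end of the path, with C9-C1 at 1.71 Å (bond order 0.85), C7-C9 at 2.38 Å (0.03).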